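Which bonds have to be made and which broken in `C[N+:5]([C-:6](c1ccco1)[CH:1]=[CH2:4])=[CH2:8]>>C[N:5]1[C:6](c2ccco2)=[CH:1][CH2:4][CH2:8]1`? C8-C4 forms, and in the drawing nothing breaks outright. C4 is the vinyl end on C1, and C8 is the methylene end on N5, so the two ends of the chain meet and a ring closes. N5-C8 drops to a single bond, C1-C4 drops to a single bond, and C6-C1 rises to a double bond. The reactant carries a positive formal charge on N5 and a negative one on C6, and the product carries neither.

The step drawn here, read from left to right, is a 1,5-electrocyclisation of a C-vinyl azomethine ylide.

How high is the saddle point between these two structures? Before that can be answered, a sceptic has to ask what "high" means: which energy, counted from where? Energies are given in electronic energy at ωB97M-V/def2-TZVP//B3LYP-D3(BJ)/def2-SVP in the gas phase, unless something else is named, and a barrier is counted from the reactant at its lowest located minimum. On that footing the calculation places the saddle point at a barrier of 9.9 kcal/mol in electronic energy above the reactant at its lowest located minimum at ωB97M-V/def2-TZVP//B3LYP-D3(BJ)/def2-SVP in the gas phase.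

But a bare electronic energy describes motionless nuclei, so what happens once vibrations enter? With the zero-point term included, the step has a barrier of 9.8 kcal/mol in electronic energy with zero-point energy above the reactant at its lowest located minimum at ωB97M-V/def2-TZVP//B3LYP-D3(BJ)/def2-SVP in the gas phase. Moving on to heat content, the calculation arrives at a barrier of 9.3 kcal/mol in enthalpy above the reactant at its lowest located minimum at ωB97M-V/def2-TZVP//B3LYP-D3(BJ)/def2-SVP in the gas phase.

The free energy of activation is the difference in free energy between the saddle point and the starting minimum, the quantity that enters a rate expression. Computed harmonically, the step has a barrier of 10.1 kcal/mol in free energy (harmonic, 1 atm) above the reactant at its lowest located minimum at ωB97M-V/def2-TZVP//B3LYP-D3(BJ)/def2-SVP in the gas phase. Does the standard state matter here? Changing it gives a barrier of 10.1 kcal/mol in free energy (harmonic, 1 M) above the reactant at its lowest located minimum at ωB97M-V/def2-TZVP//B3LYP-D3(BJ)/def2-SVP in the gas phase. And what of the soft vibrations, whose harmonic treatment is open to question? Handling them separately leaves a barrier of 10.1 kcal/mol in free energy (low modes after Grimme, 1 atm) above the reactant at its lowest located minimum at ωB97M-V/def2-TZVP//B3LYP-D3(BJ)/def2-SVP in the gas phase. With both choices changed, the calculation reports a barrier of 10.1 kcal/mol in free energy (low modes after Grimme, 1 M) above the reactant at its lowest located minimum at ωB97M-V/def2-TZVP//B3LYP-D3(BJ)/def2-SVP in the gas phase.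

One doubt remains: how much of all this belongs to the chosen functional and basis set? The test is to hold the structures fixed and change the method. Keeping the structures of the saddle point and of the minima on both sides as B3LYP-D3(BJ)/def2-SVP gave them, the barrier in electronic energy above the reactant at its lowest located minimum in the gas phase is 11.8 kcal/mol at B3LYP-D3(BJ)/def2-SVP, 11.9 kcal/mol at M06-2X/6-311+G(d,p), 11.9 kcal/mol at M06-2X/def2-TZVP, 10.6 kcal/mol at PBE0-D3(BJ)/def2-TZVP and 9.9 kcal/mol at ωB97M-V/def2-TZVP.

What does each method do against the one that supplied the geometries? For the first, set against B3LYP-D3(BJ)/def2-SVP, M06-2X/6-311+G(d,p)//B3LYP-D3(BJ)/def2-SVP moves the barrier, counted from the reactant at its lowest located minimum, by 0.1 kcal/mol, which counts as about the same, both in electronic energy in the gas phase. For the second, set against B3LYP-D3(BJ)/def2-SVP, M06-2X/def2-TZVP//B3LYP-D3(BJ)/def2-SVP moves the barrier, counted from the reactant at its lowest located minimum, by 0.1 kcal/mol, which counts as about the same, both in electronic energy in the gas phase. For the third, set against B3LYP-D3(BJ)/def2-SVP, PBE0-D3(BJ)/def2-TZVP//B3LYP-D3(BJ)/def2-SVP lowers the barrier, counted from the reactant at its lowest located minimum, by 1.2 kcal/mol, both in electronic energy in the gas phase.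

Where, then, does the step lead?

The step shows a -46.2 kcal/mol reaction energy in electronic energy between the minima at the two ends of the path at ωB97M-V/def2-TZVP//B3LYP-D3(BJ)/def2-SVP in the gas phase.

It also shows a -38.7 kcal/mol reaction energy in electronic energy between the minima at the two ends of the path at B3LYP-D3(BJ)/def2-SVP in the gas phase.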